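Notes to self on this pair. Cyclobutyl member: `C1CC([NH2+:3][BH3-:6])C1.C[C:5](C(F)(F)F)=[O:7]>>C1CC([NH:3][BH2:6])C1.C[C@H:5](C(F)(F)F)[OH:7]`. Cyclopropyl member: `C1CC1[NH2+:3][BH3-:6].C[C:5](C(F)(F)F)=[O:7]>>C1CC1[NH:3][BH2:6].C[C@H:5](C(F)(F)F)[OH:7]`. The pair shown is made of two reactions of a single class: each time, from left to right as drawn, a transfer of two hydrogens from an amine borane to a carbonyl group.

Same in the cyclobutyl member and the cyclopropyl member: the ketone `C[C:5](=[O:7])C(F)(F)F` on the left-hand side, with carbonyl carbon C5 and oxygen O7, and the alcohol `C[C@@H:5]([OH:7])C(F)(F)F` on the right-hand side. Beside the ketone stands the amine borane, `[BH3-:6][NH2+:3]C1CCC1` in the cyclobutyl member and `[BH3-:6][NH2+:3]C1CC1` in the cyclopropyl member. Its N3 carries H3 and a formal plus charge; its B6 carries H6 and a formal minus charge. Beside the alcohol stands the neutral boron-nitrogen compound, `[BH2:6][NH:3]C1CCC1` in the cyclobutyl member and `[BH2:6][NH:3]C1CC1` in the cyclopropyl member, with both formal charges gone. For both members, the right-hand side has H3-O7 and H6-C5, which the left-hand side lacks. H3-N3 and B6-H6 are gone, and C5-O7 drops to a single bond.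

One group differs between the members: a four-membered carbon ring in the cyclobutyl member, a three-membered carbon ring in the cyclopropyl member. On each side, that ring sits directly on N3, an atom whose bonds change, bonded through one ring carbon. C5 and O7 lie in the other molecule on each side.

A difference of 1.0 kcal/mol or less is too close to call; above that, the lower reaction energy is the more negative or less positive one; the same structures, those optimised in the gas phase, are used in both media; what is compared throughout is the electronic reaction energy at B3LYP-D3(BJ)/def2-SVP; one definition serves both members: right-hand side less left-hand side, taken between the separate, relaxed molecules of the two sides. For the reaction energy in the gas phase the calculation returns -26.4 kcal/mol for the cyclobutyl member and -26.5 kcal/mol for the cyclopropyl member: a difference of 0.1 kcal/mol, too close to call. Taken in a conductor-like polarizable continuum model of acetonitrile, the reaction energy is -17.9 kcal/mol in the cyclobutyl member's case and -19.2 kcal/mol in the cyclopropyl member's; the two differ by 1.3 kcal/mol, with the cyclopropyl member the lower. The difference, the cyclopropyl member's reaction energy less the cyclobutyl member's, is what a formal exchange would cost or give: the cyclopropyl member's reaction forwards together with the cyclobutyl member's backwards. The step from the gas phase to the conductor-like model of acetonitrile changes the reaction energy of the cyclobutyl member by +8.5 kcal/mol and that of the cyclopropyl member by +7.3 kcal/mol; the difference was -0.1 kcal/mol and becomes -1.3 kcal/mol: a change of 1.2 kcal/mol. For 271 counted pairs from 249 reactions of the class, 0.6 kcal/mol is the median size of a difference's change, 10.4 kcal/mol that of a reaction energy's shift; in eight pairs out of ten the change is 1.3 kcal/mol or less; for the 198 pairs that can be ranked in the gas phase, the ranking in the conductor-like model of acetonitrile is the same in 183, reversed in 1 and too close to call in 14; the pairs counted for the class include this pair. Looking ahead to the next pair of this class, no correction is applied: the difference in the gas phase is taken over in the conductor-like model of acetonitrile, and eight times out of ten that misses by 1.3 kcal/mol or less; the ranking is kept in 183 of 198 ranked pairs; a difference changes by 0.6 kcal/mol in the median, a reaction energy on its own shifts by 10.4 kcal/mol: at least twice as much; the 1.3 kcal/mol reflects how the differences scatter, not how accurate the continuum model is. The rule, applied to this pair, misses by 1.2 kcal/mol, within the 1.3 kcal/mol allowed; in the gas phase no lower member can be named, while in the conductor-like model of acetonitrile the cyclopropyl member lies lower.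

How often such an estimate holds was counted on some computed cases of the class; for further cases it may hold less often.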